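`C1C[N+:9]([O-:7])=[CH:2]C1.C/[CH:8]=[CH:4]/C=O`

The ring of atoms in which the bonds change has five members at the saddle point, C2, N9, O7, C4 and C8, and all five can be picked out of the reaction as drawn: `C1C[N+:9]([O-:7])=[CH:2]C1.C/[CH:8]=[CH:4]/C=O>>C[C@@H:8]1[C@H:2]2CCC[N:9]2[O:7][C@H:4]1C=O`. The step drawn here, read from left to right, is a 1,3-dipolar cycloaddition of a nitrone to an alkene.

Left side, piece by piece. In `[O-:7][N+:9]1=[CH:2]CCC1`, N9 and C2 sit in a five-membered ring with three methylene groups; N9 carries a formal plus charge and is double-bonded to C2, and O7 hangs on N9 with a formal minus charge. In `C/[CH:8]=[CH:4]/C=O`, C8-C4 is the double bond, C8 carries a methyl group and C4 carries a formyl group. Two bonds form: C2-C8 and O7-C4. C2-N9 drops to a single bond, and C8-C4 drops to a single bond. The product `C[C@H:8]1[C@H:4](C=O)[O:7][N:9]2CCC[C@H:2]12` has no formal charges, and O7, N9, C2, C8 and C4 make up a new five-membered ring, fused to the old ring at C2-N9. The saddle point in these notes is endo, with the formyl C=O s-cis to the reacting C8-C4 double bond.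

The saddle point and the minima on both sides were optimised at B3LYP-D3(BJ)/def2-SVP, in the gas phase. Every other level below is a single point on those geometries. I want each number tied to its level when I come back to these notes.

So, the open questions. How far does the barrier at B3LYP-D3(BJ)/6-31G(d) differ from the value at the geometry's own level? How far at B3LYP-D3(BJ)/def2-TZVP? And how far at M06-2X/6-311+G(d,p)? What are the barriers themselves, and what are the reaction energies?

Unless something else is named, an energy here is an electronic energy at B3LYP-D3(BJ)/def2-SVP in the gas phase and a barrier is counted from the separated molecules.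

Shifts first, in that same order of levels. For the first, with B3LYP-D3(BJ)/def2-SVP as the reference, B3LYP-D3(BJ)/6-31G(d)//B3LYP-D3(BJ)/def2-SVP moves the barrier, counted from the separated molecules, by no more than 0.5 kcal/mol, in electronic energy in the gas phase: the two values count as about the same. For the second, with B3LYP-D3(BJ)/def2-SVP as the reference, B3LYP-D3(BJ)/def2-TZVP//B3LYP-D3(BJ)/def2-SVP gives a barrier, counted from the separated molecules, that is 6.9 kcal/mol higher, in electronic energy in the gas phase. And for the third, with B3LYP-D3(BJ)/def2-SVP as the reference, M06-2X/6-311+G(d,p)//B3LYP-D3(BJ)/def2-SVP gives a barrier, counted from the separated molecules, that is 5.9 kcal/mol higher, in electronic energy in the gas phase.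

Now the barriers themselves, beginning at the geometry's own level, where the step has a barrier of 3.6 kcal/mol above the separated molecules, in electronic energy at B3LYP-D3(BJ)/def2-SVP in the gas phase. Next on the same structures, the step carries a barrier of 4.1 kcal/mol above the separated molecules, in electronic energy at B3LYP-D3(BJ)/6-31G(d)//B3LYP-D3(BJ)/def2-SVP in the gas phase. The entry after that is a barrier of 10.5 kcal/mol above the separated molecules, in electronic energy at B3LYP-D3(BJ)/def2-TZVP//B3LYP-D3(BJ)/def2-SVP in the gas phase. The last entry is a barrier of 9.5 kcal/mol above the separated molecules, in electronic energy at M06-2X/6-311+G(d,p)//B3LYP-D3(BJ)/def2-SVP in the gas phase.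

What separates the two ends of the path, level by level? At the geometry's own level, the calculation has a reaction energy of -23.0 kcal/mol between the separate, relaxed molecules of the two sides, in electronic energy at B3LYP-D3(BJ)/def2-SVP in the gas phase. Next stands a reaction energy of -24.1 kcal/mol between the separate, relaxed molecules of the two sides, in electronic energy at B3LYP-D3(BJ)/6-31G(d)//B3LYP-D3(BJ)/def2-SVP in the gas phase. Then comes a reaction energy of -15.6 kcal/mol between the separate, relaxed molecules of the two sides, in electronic energy at B3LYP-D3(BJ)/def2-TZVP//B3LYP-D3(BJ)/def2-SVP in the gas phase. The list closes with a reaction energy of -28.6 kcal/mol between the separate, relaxed molecules of the two sides, in electronic energy at M06-2X/6-311+G(d,p)//B3LYP-D3(BJ)/def2-SVP in the gas phase.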